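How high is the barrier in this one step? I write it down first: `N#Cc1ccc(cc1)[C@H]1SCC(N1c1[cH:5][c:2](on1)C)=O.[CH3:1]>>C(#N)c1ccc(cc1)[C@@H]1N(C(=O)CS1)C1=NO[C:2](C)[C@H:5]1[CH3:1]`. As drawn, the step is an attack of a small carbon radical at a ring carbon of a five-membered aromatic ring. Now I read the atoms. C5 carries a hydrogen and belongs to a five-membered ring with one oxygen and one nitrogen. Its neighbour C2 bears a methyl group and the ring oxygen. Its other ring neighbour bears the nitrogen of a second five-membered ring. That second ring holds a sulfur, a carbonyl group and a benzene ring with a cyano group. The methyl radical brings C1. One bond forms: C5-C1. No bond breaks as drawn. C2-C5 becomes a single bond. In the product, C2 is drawn as the radical carbon, and C5 carries its hydrogen and the new methyl group.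

Two questions come next. How long is C5-C1 at the saddle? How much has C2-C5 changed there? The calculation shows C5-C1 of length 2.11 Å at the saddle, and beside it C2-C5 at 1.38 Å at the saddle point. I place C2-C5 at 1.35 Å at the start of the path and C2-C5 at 1.49 Å at the product end next to that picture. I note C5-C1 of length 1.54 Å at the path's end too.

Now I need energies, and for them I fix the setting: gas-phase electronic energy, with barriers counted from the separate molecules. The energies and structures come from a neural network potential named OrbMol v2. So I return to my opening question: this step has a barrier of 10.3 kcal/mol. Where does it finish? I write down a -12.8 kcal/mol reaction energy between the isolated, relaxed molecules of the two sides. The barrier belongs to one initial conformer. The potential imitates ωB97M-V/def2-TZVPD. The energy of the separated reactants was raised by four tenths of a kcal/mol, a correction fitted to DFT on like steps.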